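The forecaster could see the structures, the list of bonds that change, the level and the medium; it could see no number of the calculation. The step as drawn is `CC([N:7]=[C:5]=O)[CH:2]([NH2:8])[CH3:1]>>CC([NH:7][C:5](=O)[NH2:8])[CH:2]=[CH2:1]`. Read off the drawing, the reactant carries two nitrogen groups on neighbouring carbons: the isocyanate nitrogen N7 on an unlabelled carbon, and the amine nitrogen N8 on C2, which also bears the methyl carbon C1. Two bonds form, C5-N8 and N7-H1, and two break, C1-H1 and N8-C2. N7-C5 drops to a single bond and C2-C1 rises to a double bond.

What would a reader of those structures make of this? The forecaster reasoned that one transition state would have to do all four things at once. It argued that the C1-H1 bond on a plain methyl group would have to be cleaved with no activation. It thought that N8 would be a poor leaving group. It reasoned that neither the methyl group nor C2 would stabilise the developing partial charges. The forecaster concluded that the step would be costly. It expected the addition of N8 to C5 to be the easiest component. It pictured N7-H1 as still stretched beyond its normal length. It expected N8-C2 to be stretched beyond its resting value as well. The forecaster judged that an advanced addition, a partly broken N8-C2 bond and a partly transferred hydrogen would balance. It concluded that the transition state would sit centrally along the path.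

An energy needs a zero and a level before it can be weighed. In this account, barriers are counted from the minimum at the reactant end of the path; unless something else is named they are given in electronic energy, in the gas phase, at M06-2X/def2-TZVP//B3LYP-D3(BJ)/def2-SVP. How do the two ends of the path compare? The calculation gives a -2.2 kcal/mol reaction energy in electronic energy between the minima at the two ends of the path at M06-2X/def2-TZVP//B3LYP-D3(BJ)/def2-SVP in the gas phase. And how high is the saddle point between them? The computed answer is an 83.5 kcal/mol barrier in electronic energy above the minimum at the reactant end of the path at M06-2X/def2-TZVP//B3LYP-D3(BJ)/def2-SVP in the gas phase. The blind forecast of 62.0 kcal/mol for the barrier in electronic energy above the minimum at the reactant end of the path at M06-2X/def2-TZVP//B3LYP-D3(BJ)/def2-SVP in the gas phase lies 21.5 kcal/mol under the calculated value.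

Height leaves the shape open. Where does the migrating hydrogen stand at the top? The optimised structures have N7-H1 measuring 1.01 Å at the product end of the path and N7-H1 measuring 1.10 Å at the transition state. The forecast of 1.35 Å for N7-H1 is 0.25 Å longer than the calculated value. And the bond that ties the amine nitrogen to the backbone, how far has it stretched? The geometry along the path has N8-C2 measuring 1.46 Å at the reactant end of the path and N8-C2 measuring 1.55 Å at the transition state. The forecast of 2.05 Å for N8-C2 is 0.50 Å longer than the calculated value.

Two distances remain. On the methyl carbon the computed values are C1-H1 measuring 1.10 Å at the reactant end of the path and C1-H1 measuring 2.06 Å at the transition state. The new bond at C5 has C5-N8 measuring 1.39 Å at the product end of the path and C5-N8 measuring 1.61 Å at the transition state.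

How far has each bond come? That question needs a common measure. Here by bond order is meant the Wiberg bond order in the IAO basis, by charge the IAO charge, at B3LYP-D3(BJ)/def2-SVP. On the two bonds of the hydrogen, C1-H1 stands at 81% of its change in bond order at the transition state, and N7-H1 stands at 76% of its change in bond order. Along the path C1-H1 and N7-H1 change together. Around the amine nitrogen, C5-N8 stands at 63% of its change in bond order at the transition state, and N8-C2 stands at 16% of its change in bond order. The path has a single stage.

Where, then, does the transition state stand? The four forming and breaking bonds have made 59% of their change in bond order on average at the transition state, and the calculation adds a synchronicity of 0.76 at the transition state. The blind forecast that the transition state would be central holds: the transition state is central.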